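Look at the board with me: `C=C[N:9]=[N+:3]=[N-:2].C[C:7]#[C:1]c1ccoc1>>C=C[n:9]1[n:3][n:2][c:1](-c2ccoc2)[c:7]1C`. The forecaster thought of the azide as a three-atom unit and of the alkyne as a two-atom unit, ready to close a ring in a single transition state.

As drawn, from left to right, this step is a 1,3-dipolar cycloaddition of an azide to an alkyne. Partner A is `C=C[N:9]=[N+:3]=[N-:2]`, which bears N2, N3 and N9, and partner B is `C[C:7]#[C:1]c1ccoc1`, which bears C1 and C7.

Now read the drawing. C1 carries the furyl group and C7 the methyl group. N9 carries the vinyl group, and N2 is the terminal nitrogen of the azide. Two bonds form, N9-C7 and N2-C1, and a five-membered ring closes.

How hard should this be? The forecaster expected the main cost to lie in bending the azide and in pulling the alkyne out of its straight line. It reasoned that an internal alkyne would be no especially good reaction mate, so it expected a slow reaction.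

Which of the two new bonds should be the shorter one at the saddle point? The forecaster mistook N2 for the nucleophilic end of the azide, which is really the substituted nitrogen N9, and reasoned that N2 would attack C1, wrongly supposing that the furyl group could spread the charge developing at C7, when that group is placed to spread a charge at C1. It reasoned that the methyl group on C7 would get in the way at that end, so it expected N2-C1 to be the shorter bond. And the look of the transition state? The forecaster pictured a central transition state with the ring still open.

Now turn to the calculation. It finds a single imaginary frequency of 353i cm-1 at the saddle point, and the path has a single stage.

How long are the two new bonds there? The optimised structure has an N9-C7 distance of 2.24 Å at the transition state. The forecast of 2.28 Å for N9-C7 is 0.04 Å longer than the calculated value and counts as a hit. For the other new bond you read an N2-C1 distance of 2.17 Å. The forecast of 2.18 Å for N2-C1 is 0.01 Å longer than the calculated value and counts as a hit. N2-C1 at the transition state, 2.17 Å, is shorter than N9-C7, 2.24 Å. For scale, set beside these an N9-C7 distance of 1.37 Å at the product end of the path and an N2-C1 distance of 1.37 Å.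

How far have the bonds come, then? Bond orders are Wiberg bond orders in the IAO basis and charges are IAO charges, at B3LYP-D3(BJ)/def2-SVP. At the saddle point you find an N2-C1 bond order of 0.30 at the transition state and an N9-C7 bond order of 0.24. Inside the two partners the bonds stand at an N9-N3 bond order of 1.42, an N3-N2 bond order of 2.12 and a C7-C1 bond order of 2.40. Now put the new bonds on a scale from start to finish: N2-C1 stands at 23% of its change in bond order, and N9-C7 stands at 20% of its change in bond order. On average the two forming bonds stand at 21% of their change in bond order. The blind forecast that the transition state would be central does not hold: this is an early transition state.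

Which way has charge moved by this point? Partner B has given up 0.06 e of charge at the transition state, and partner A has taken up 0.06 e of charge at the transition state. Between the frontier orbitals of the two molecules, the gap from the HOMO of partner B to the LUMO of partner A at B3LYP-D3(BJ)/def2-SVP, 5.0 eV, is smaller than the gap from the HOMO of partner A to the LUMO of partner B at B3LYP-D3(BJ)/def2-SVP, 6.4 eV.

Now to the energy, and to what the climb costs: what follows is electronic energy at ωB97M-V/def2-TZVP on geometries from B3LYP-D3(BJ)/def2-SVP in the gas phase, with each barrier counted from the complex of the two partners, wherever nothing else is named. Take the two partners apart at the saddle point and ask what each shape costs. Partner A needs 18.6 kcal/mol of electronic energy to distort partner A into its transition-state shape at B3LYP-D3(BJ)/def2-SVP in the gas phase. Partner B needs 10.3 kcal/mol of electronic energy to distort partner B into its transition-state shape at B3LYP-D3(BJ)/def2-SVP in the gas phase. Put back in contact, the two meet with an electronic interaction energy of -13.9 kcal/mol between the two distorted partners at the transition state at B3LYP-D3(BJ)/def2-SVP in the gas phase. The 18.6 kcal/mol of electronic energy to distort partner A, the 10.3 kcal/mol of electronic energy to distort partner B and the electronic interaction energy of -13.9 kcal/mol between them add up to the barrier of 15.0 kcal/mol in electronic energy above the separated molecules at B3LYP-D3(BJ)/def2-SVP in the gas phase.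

What does the whole step release? The two ends of the path are separated by a -65.8 kcal/mol reaction energy at ωB97M-V/def2-TZVP//B3LYP-D3(BJ)/def2-SVP in the gas phase, in electronic energy, between the minima at the two ends of the path.

And how high is the climb you came for? The calculation gives a 25.8 kcal/mol barrier at ωB97M-V/def2-TZVP//B3LYP-D3(BJ)/def2-SVP in the gas phase, in electronic energy, above the complex of the two partners. The blind forecast of 28.0 kcal/mol for the barrier in electronic energy above the complex of the two partners at ωB97M-V/def2-TZVP//B3LYP-D3(BJ)/def2-SVP in the gas phase lies 2.2 kcal/mol over the calculated value.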